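`CO[B:3](OC)[CH2:6][CH:5]=[CH2:4].CC[CH:1]=[O:9]`

Two bonds have to be made here, C4-C1 and B3-O9, and one has to be given up: C6-B3 breaks. The partners are the allyl boronate `CO[B:3](OC)[CH2:6][CH:5]=[CH2:4]` and the aldehyde `CC[CH:1]=[O:9]`. In the boronate, B3 is joined to the methylene C6, C6 to C5, and C5 carries a double bond to the terminal C4. In the aldehyde, C1 is doubly bonded to O9 and carries an ethyl group.

Follow the atoms round. O9 attaches to B3, and the free alkene end C4 attaches to the carbonyl carbon C1. As drawn, O9-C1 drops to a single bond. Within the allyl unit, C4-C5 drops to a single bond and C5-C6 rises to a double bond, so the alkene ends up at the other end of the three-carbon chain. The product is `CC[C@@H:1]([CH2:4][CH:5]=[CH2:6])[O:9][B:3](OC)OC`, a borate ester in which C1 has become a stereocentre bearing the ethyl group, the allyl group and the oxygen O9.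

At the saddle point the reacting atoms form a ring of six atoms, with a chair shape. All geometries belong to one level, and every other level is a single point on those same structures.

What does a bench chemist want to know from this? How high is the barrier at the level that found the geometries? What do the other levels make of the same structures? And what does the step release?

A word on conventions comes ahead of any energy: the level is B3LYP-D3(BJ)/def2-SVP in the gas phase and the energies are given in electronic energy, unless something else is named; a barrier is counted from the separated molecules.

For the height of the saddle point, with the saddle point and the minima on both sides kept as optimised at B3LYP-D3(BJ)/def2-SVP, the barrier in electronic energy above the separated molecules in the gas phase comes to 0.6 kcal/mol at B3LYP-D3(BJ)/def2-SVP, 0.9 kcal/mol at B3LYP-D3(BJ)/6-31G(d) and 2.1 kcal/mol at PBE0-D3(BJ)/def2-TZVP.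

Next the energy of the whole step. The geometry's own level yields a reaction energy in electronic energy between the separate, relaxed molecules of the two sides at B3LYP-D3(BJ)/def2-SVP in the gas phase that comes to -45.4 kcal/mol. With the other basis set one obtains a reaction energy in electronic energy between the separate, relaxed molecules of the two sides at B3LYP-D3(BJ)/6-31G(d)//B3LYP-D3(BJ)/def2-SVP in the gas phase that comes to -44.8 kcal/mol. The third level returns a reaction energy in electronic energy between the separate, relaxed molecules of the two sides at PBE0-D3(BJ)/def2-TZVP//B3LYP-D3(BJ)/def2-SVP in the gas phase that comes to -43.7 kcal/mol.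

That leaves the differences in the barrier, taken in the same order of levels. To begin, set against B3LYP-D3(BJ)/def2-SVP, B3LYP-D3(BJ)/6-31G(d)//B3LYP-D3(BJ)/def2-SVP moves the barrier, counted from the separated molecules, by 0.3 kcal/mol, which counts as about the same, both in electronic energy in the gas phase. Then, set against B3LYP-D3(BJ)/def2-SVP, PBE0-D3(BJ)/def2-TZVP//B3LYP-D3(BJ)/def2-SVP raises the barrier, counted from the separated molecules, by 1.5 kcal/mol, both in electronic energy in the gas phase.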